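`C[C@@H:2]([CH:8]=O)[CH2:6]N`

C8-H6 has to form, and C6-H6 and C2-C8 have to break, in this reaction: `C[C@@H:2]([CH:8]=O)[CH2:6]N>>C/[CH:2]=[CH:6]/N.O=[CH2:8]`. The steps of one class all share one pattern of changing bonds between the same elements; in this step a carbon-hydrogen bond forms, a carbon-carbon bond breaks, a carbon-hydrogen bond breaks and a carbon-carbon single bond becomes a double bond; the members are steps that start from one molecule, taken from two public data sets and computed anew. For the class it counts which bonds change and which of them share an atom, nothing else in the molecule; no member has more than 10 non-hydrogen atoms. The starting molecule `C[C@@H:2]([CH:8]=O)[CH2:6]N` is an open-chain amino aldehyde. C2 is its stereocentre: it carries a methyl group, one hydrogen, the aldehyde carbon C8 and the methylene carbon C6. C8 bears the aldehyde oxygen and one hydrogen of its own. C6 carries the amino group and two hydrogens, and H6 is one of those two. C8-H6 forms and C6-H6 breaks, which carries H6 from C6 to C8. C2-C8 breaks in the same step, and the aldehyde carbon parts from the chain with its oxygen. C2-C6 rises to a double bond. At the saddle point the reacting atoms form a ring of four atoms: C2, C6, H6 and C8. One molecule gives two. The first product is `C=O`, formaldehyde. The second is `C/[CH:2]=[CH:6]/N`, whose new double bond has the methyl group on C2 and the amino group on C6, trans to each other as drawn, and C2 is a stereocentre no more. Geometries from B3LYP-D3(BJ)/def2-SVP; on them electronic energies in the gas phase, barriers from the minimum at the reactant end of the path. At B3LYP/def2-SVP this step's barrier is 58.2 kcal/mol, at B3LYP-D3(BJ)/def2-SVP 58.1 kcal/mol: a move by -0.1 kcal/mol. The 309 steps of its class computed alike show -0.2 kcal/mol in the median for that change, eight of ten between -0.6 kcal/mol and +0.3 kcal/mol: this step lies inside that span. In the median the class hardly moves, by -0.2 kcal/mol: what matters is the allowance; the barrier at B3LYP-D3(BJ)/def2-SVP of a next step computed alike is estimated by its barrier at B3LYP/def2-SVP with the class's median added, give or take 0.5 kcal/mol: in the class itself that held for eight of ten or more of the steps. This step's own barriers, 58.2 kcal/mol at B3LYP/def2-SVP and 58.1 kcal/mol at B3LYP-D3(BJ)/def2-SVP, differ by 0.1 kcal/mol; the class's median added gives a sum of 58.0 kcal/mol, 0.1 kcal/mol away: within the allowance. This step belongs to the 309 steps counted.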